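`[N-:3]=[N+:9]=[O:2].O=C(Oc1ccccc1)[CH:5]=[CH2:6]`

On the alkene, C5 carries the ester group and one hydrogen, and C6 is a methylene end; on the other partner, N3 and O2 are the two ends of a three-atom chain with N9 at its centre. The step as drawn is `[N-:3]=[N+:9]=[O:2].O=C(Oc1ccccc1)[CH:5]=[CH2:6]>>O=C(Oc1ccccc1)[C@H:5]1[N:3]=[N:9][O:2][CH2:6]1`. The step drawn here, read from left to right, is a 1,3-dipolar cycloaddition of nitrous oxide to an alkene.

What stands on each side? The left side holds two molecules. One is nitrous oxide, `[N-:3]=[N+:9]=[O:2]`, drawn with a double bond from N9 to each end, a formal negative charge on N3 and a formal positive charge on N9. The other is the phenyl ester of acrylic acid, `[CH2:6]=[CH:5]C(=O)Oc1ccccc1`, whose carbonyl carbon is joined to C5 and to the oxygen of the phenoxy group. The right side holds one molecule, `O=C(Oc1ccccc1)[C@@H:5]1[CH2:6][O:2][N:9]=[N:3]1`: a five-membered ring of C5, N3, N9, O2 and C6 with no formal charge and one double bond, between N3 and N9.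

Which bonds are new? O2-C6 forms at the methylene end, and N3-C5 forms at the carbon that bears the ester group.

Which bonds are gone? No atom leaves its partner. O2-N9 drops to a single bond, and C6-C5 drops to a single bond.

What does C5 hold in the ring? Its four partners are N3, C6, the carbonyl carbon and a hydrogen, and the product is drawn with one configuration at that centre.

The two levels differ in how the energy is computed, not in the structures: the geometries are those of B3LYP-D3(BJ)/def2-SVP; all energies are electronic energies in the gas phase; each reaction energy is taken between the separate, relaxed molecules of the two sides.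

This step's reaction energy reads -6.4 kcal/mol at M06-2X/def2-TZVP and -8.4 kcal/mol at ωB97M-V/def2-TZVP: a shift of -2.0 kcal/mol.

Within the class, over 152 counted steps, the median shift is -2.5 kcal/mol and eight of ten fall between -3.0 kcal/mol and -1.8 kcal/mol; this step, one of those counted, lies inside that span.

As to a further step of the class, the class's rule gives that step's reaction energy at ωB97M-V/def2-TZVP as the one at M06-2X/def2-TZVP less 2.5 kcal/mol, usually to within 0.7 kcal/mol, as far as that span reaches from the median; what the margin covers is the shift's spread among the counted steps, not the error of either level.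

Worked on this step, -6.4 kcal/mol less 2.5 kcal/mol makes -8.9 kcal/mol, where ωB97M-V/def2-TZVP gives -8.4 kcal/mol, a gap of 0.5 kcal/mol, inside the margin.

How often such an estimate holds was counted on some computed cases of the class; for further cases it may hold less often.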